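The reactant `[CH2:7]=[CH:8][CH2:11][O:2][c:1]1[cH:9][cH:6][cH:5]cc1N(C)C` is a benzene ring that carries two groups on neighbouring carbons. C1 bears the ether oxygen O2, and the ring carbon on the other side of C1 from C9 bears a dimethylamino group. O2 is joined to the methylene carbon C11, which continues through C8 to the terminal methylene C7. C9 is a ring carbon next to C1 and carries only a hydrogen. In the product `[CH2:11]=[CH:8][CH2:7][C@H:9]1[CH:6]=[CH:5]C=C(N(C)C)[C:1]1=[O:2]` the allyl chain is attached to the ring by its other end. C9-C7 forms. O2-C11 breaks. C1-O2 rises to a double bond, C11-C8 rises to a double bond, and C8-C7 drops to a single bond. C9 ends as a saturated stereocentre, and C1 ends as a carbonyl carbon. The atoms O2, C11, C8, C7, C9 and C1 make up the six-membered ring of the transition state, which has the chair shape. The change in C6-C5 lies outside that ring.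

From the structures alone, the forecaster reasoned that the benzene ring must give up its stabilisation on the way to the dienone, so that the saddle point should carry a good part of that cost. The forecaster thought that the dimethylamino group would ease the loosening of the carbon-oxygen bond, but it also thought that the group would get in the way of the departing chain. On balance the barrier was expected to lie close to that of the unsubstituted allyl aryl ether. On timing, the forecaster argued that the oxygen could take up developing negative charge while the allyl end would become cation-like, so that the carbon-oxygen bond should give way before the carbon-carbon bond closes. The forecaster concluded that breaking ahead and forming behind would average out to a saddle point midway in the bond changes. No intermediate was expected, only one continuous passage.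

Two conventions come before the numbers: the bond orders are of Wiberg's kind, in the IAO basis, and unless something else is named, an energy here is an electronic energy at B3LYP-D3(BJ)/def2-SVP in the gas phase, and a barrier is counted from the minimum at the reactant end of the path. The place to look on the reactant side of the path is the pair of bonds at the two ends of the allyl chain: 25% into the stretch of the path in which the bonds change, the electronic energy at B3LYP-D3(BJ)/def2-SVP in the gas phase stands at 23.0 kcal/mol above the minimum at the reactant end of the path; C9-C7 is 2.51 Å long (bond order 0.12), O2-C11 is 1.84 Å long (0.61). At the top, the calculation gives a barrier of 29.3 kcal/mol in electronic energy above the minimum at the reactant end of the path at B3LYP-D3(BJ)/def2-SVP in the gas phase. A single-point energy on the same geometries yields a barrier of 36.8 kcal/mol in electronic energy above the minimum at the reactant end of the path at ωB97M-V/def2-TZVP//B3LYP-D3(BJ)/def2-SVP in the gas phase. As to the height, the blind forecast of 32.0 kcal/mol for the barrier in electronic energy above the minimum at the reactant end of the path at B3LYP-D3(BJ)/def2-SVP in the gas phase came out 2.7 kcal/mol too high. Where does the top stand among the bond changes? The blind forecast that the transition state would be central holds: judged by how far the bond changes have come, the transition state is central. The same two bonds are worth inspecting again on the product side: 75% into the stretch of the path in which the bonds change, the electronic energy at B3LYP-D3(BJ)/def2-SVP in the gas phase stands at 25.3 kcal/mol above the minimum at the reactant end of the path; C9-C7 is 1.97 Å long (bond order 0.63), O2-C11 is 2.38 Å long (0.10). On the sequence of the two, the blind forecast that O2-C11 would change before C9-C7 along the path holds: along the path O2-C11 changes before C9-C7. The forecast that the path would run in one stage holds: the path has a single stage.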